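Given `NC[CH:9]=[O:1].C[NH:6][CH2:8]O>>C/[N:6]=[CH:8]\O.NC[CH2:9][OH:1]`, which bonds have to be made and broken, and what does the barrier of this step read in two calculations on one set of geometries? A carbon-hydrogen bond forms, a hydrogen-oxygen bond forms, a carbon-hydrogen bond breaks, a hydrogen-nitrogen bond breaks, a carbon-nitrogen single bond becomes a double bond and a carbon-oxygen double bond becomes a single bond: this step and the other members of its class, steps that start from two molecules, taken from a public data set and computed anew, share this pattern of bonds. Of a structure only the changing bonds, and which of them have an atom in common, decide on membership; 9 non-hydrogen atoms is the largest member's size. The bonds to be made are C9-H8 and O1-H6, and the bonds to be broken are H8-C8 and H6-N6. The molecule `NC[CH:9]=[O:1]` is an aldehyde: C9 carries one hydrogen, the double bond to O1 and a methylene group that ends in a primary amino group. The molecule `C[NH:6][CH2:8]O` is a secondary amine: N6 carries a methyl group, H6 and C8, while C8 carries a hydroxyl group, H8 and one further hydrogen. Neither molecule carries a formal charge. At the saddle point the reacting atoms form a ring of six atoms, in which H8 stands between C8 and C9 and H6 stands between N6 and O1. C8-N6 rises to a double bond in `C/[N:6]=[CH:8]\O`, where C8 now bears the hydroxyl group and one hydrogen, and N6 bears its methyl group. C9-O1 drops to a single bond in `NC[CH2:9][OH:1]`, where C9 now bears two hydrogens, the former H8 among them, and O1 bears the former H6 as a new hydroxyl group. Counted from the separated molecules: electronic energies, gas phase, geometries from B3LYP-D3(BJ)/def2-SVP throughout. This step's barrier reads 32.3 kcal/mol at M06-2X/def2-TZVP and 32.9 kcal/mol at ωB97M-V/def2-TZVP, a move by +0.6 kcal/mol. For that change the class's median is +1.3 kcal/mol over 47 steps computed alike; eight of ten lie between +0.7 kcal/mol and +2.2 kcal/mol; this step lies under the lower end of that span. What carries over to a next step computed alike is the barrier at M06-2X/def2-TZVP plus the class's median, with an allowance of 0.9 kcal/mol, as an estimate of the barrier at ωB97M-V/def2-TZVP: it held in eight of ten or more of these steps. This step's own barriers, 32.3 kcal/mol at M06-2X/def2-TZVP and 32.9 kcal/mol at ωB97M-V/def2-TZVP, differ by 0.6 kcal/mol; with the median added the sum reads 33.6 kcal/mol and misses by 0.7 kcal/mol: within the allowance; for this one step adding the median widens the miss; the allowance is the greater distance from the median to an end of the span, so a step past the end nearer the median may still lie within it. The 47 steps counted include this step.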